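I start with what is drawn. The reactant is `N#CC1CC1`, with labels `C1C[CH:5]1[C:2]#[N:4]`. C5 is a carbon of a three-membered ring and carries one hydrogen. Outside the ring it holds the cyano group through C2. C2 is triply bonded to N4, and N4 has nothing else on it. The product is `[C-:2]#[N+:4][CH:5]1CC1`. There the same ring carbon is attached to N4, which now bears a formal positive charge. C2 sits at the end with a formal negative charge.

What must happen is short to list. C2-C5 breaks. N4-C5 forms. The three reacting atoms make a ring of three at the transition state. The triple bond is drawn triple on both sides.

Now the expectations, made from the structures alone. The forecaster pictured the ring carbon bridging both ends of the triple bond on its way across. It reasoned that the ring carbon could take up such a three-centre arrangement, which should ease the climb somewhat. It thought the cost of giving up a strong carbon-carbon bond would still set the height of the barrier. The forecaster argued that the old bond would have to stretch before the new one could start, so the breaking bond should change ahead of the forming one. It expected the bridging arrangement to keep the transition state central. It expected a single saddle point and no intermediate on the way.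

I need conventions before I read anything. For the energies: unless something else is named, an energy here is an electronic energy at B3LYP-D3(BJ)/def2-SVP in the gas phase, and a barrier is counted from the minimum at the reactant end of the path. For the bonding: the bond orders are of Wiberg's kind, in the IAO basis and the charges are IAO charges.

I walk the path from the reactant end. I look at how far N4 stands from C5 while C2 still holds it. The calculation gives this start of the stretch: at 4% of the stretch of the path in which the bonds change the electronic energy at B3LYP-D3(BJ)/def2-SVP in the gas phase is 46.3 kcal/mol above the minimum at the reactant end of the path, with N4-C5 at 2.19 Å (bond order 0.07), C2-C5 at 1.53 Å (0.96).

Where is the top? By the calculation, the transition state comes at 37% of the stretch of the path in which the bonds change. The climb to it comes out as a barrier of 65.8 kcal/mol in electronic energy above the minimum at the reactant end of the path at B3LYP-D3(BJ)/def2-SVP in the gas phase. On the same geometries the calculation also gives a barrier of 61.4 kcal/mol in electronic energy above the minimum at the reactant end of the path at ωB97M-V/def2-TZVP//B3LYP-D3(BJ)/def2-SVP in the gas phase. On the height: the blind forecast of 41.0 kcal/mol for the barrier in electronic energy above the minimum at the reactant end of the path at B3LYP-D3(BJ)/def2-SVP in the gas phase came out 24.8 kcal/mol too low.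

How far have the bond changes come at the top? On that question, the blind forecast that the transition state would be central holds: judged by how far the bond changes have come, the transition state is central.

Which of the two bonds moves when? I take the midpoints of change as the calculation has them. For the new bond, N4-C5 is half changed at 44% of the stretch of the path in which the bonds change. For the old one, C2-C5 is half changed at 45% of that stretch. On the sequence: the blind forecast that C2-C5 would change before N4-C5 along the path stays open: the calculation does not settle it.

I go on toward the product end. Now I look at whether C5 is held by N4, and at what remains between C5 and C2. The calculation finds that at 76% of the stretch of the path in which the bonds change the electronic energy at B3LYP-D3(BJ)/def2-SVP in the gas phase is 53.4 kcal/mol above the minimum at the reactant end of the path, with N4-C5 at 1.53 Å (bond order 0.83), C2-C5 at 2.04 Å (0.18).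

One question is left: does the path pause anywhere between the two ends? On the shape of the path, the blind forecast that the path would run in one stage holds: the path runs in one stage.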